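In `CC=[C:3]=[O:5].CO[CH:9]=[C:8]=O>>C/C=[C:3]1\[O:5][C:8](=O)[C@H:9]1OC`, a methyl group stands on the carbon next to C3 and a methoxy group stands directly on C9. As drawn, from left to right, this step is a [2+2] cycloaddition of two ketenes to a 4-alkylidene beta-lactone (the diketene type). The left side holds two ketenes. One, `CC=[C:3]=[O:5]`, has C3 doubly bonded to O5 and to a carbon that bears the methyl group and one hydrogen. The other, `CO[CH:9]=[C:8]=O`, has C8 doubly bonded to C9 and to an unlabelled oxygen, and C9 bears the methoxy group and one hydrogen. The right side is one molecule, `C/C=[C:3]1\[O:5][C:8](=O)[C@H:9]1OC`, which contains a four-membered ring of three carbons and one oxygen. The new bonds are C9-C3 and C8-O5. C9-C8 drops to a single bond, and C3-O5 drops to a single bond. In the product, C8 is the carbonyl carbon of the lactone, O5 is the ring oxygen, and C3 holds the exocyclic double bond. C9 is drawn with a defined configuration. Electronic energies in the gas phase are used throughout; the geometries come from B3LYP-D3(BJ)/def2-SVP and stay the same at both levels; reaction energies are differences between the separate, relaxed molecules of the two sides. For this step the calculation gives a reaction energy of -38.3 kcal/mol at M06-2X/def2-TZVP and of -39.8 kcal/mol at ωB97M-V/def2-TZVP: the reaction energy shifts by -1.5 kcal/mol. For this class (134 counted steps), the median shift is -1.9 kcal/mol and eight of ten fall between -2.5 kcal/mol and -1.3 kcal/mol; this step is not among those counted; it lies inside that span. As to a further step of the class, take 1.9 kcal/mol off its reaction energy at M06-2X/def2-TZVP to estimate the one at ωB97M-V/def2-TZVP, give or take 0.6 kcal/mol, as far as that span reaches from the median; the margin is on the shift between the two levels alone, not on how accurate either level is. Worked on this step, -38.3 kcal/mol less 1.9 kcal/mol makes -40.2 kcal/mol; the calculation at ωB97M-V/def2-TZVP has -39.8 kcal/mol; the difference, 0.4 kcal/mol, is inside the margin.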